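`CC[C@@H:8](C(C)C)[C:5](=O)[N:6]=[N+:7]=[N-:1]>>CC[C@@H:8](C(C)C)[N:6]=[C:5]=O.[N:7]#[N:1]`

`CC[C@H:8](C[Si](C)(C)C)[C:5](=O)[N:6]=[N+:7]=[N-:1]>>CC[C@H:8](C[Si](C)(C)C)[N:6]=[C:5]=O.[N:7]#[N:1]`

The two reactions shown share their class: either one, taken from left to right as drawn, is a Curtius rearrangement.

In the isopropyl member and the (trimethylsilyl)methyl member alike, the same five atoms carry the bond changes: C8, C5, N6, N7 and N1. Each left-hand side holds one molecule, an acyl azide, in which the carbonyl carbon C5 is bonded to C8 and to N6, the end atom of the nitrogen chain N6, N7, N1. That chain bears a positive formal charge on N7 and a negative one on N1. Each right-hand side holds two uncharged molecules: an isocyanate, in which N6 is bonded to C8 and to C5, and dinitrogen, made up of N7 and N1. The right-hand side has one new single bond, C8-N6, which forms. C8-C5 and N6-N7 break. C5-N6 rises to a double bond, and N7-N1 rises to a triple bond. The one group that is changed is the substituent on C8. In the isopropyl member, the central carbon of the isopropyl group is bonded to C8. In the (trimethylsilyl)methyl member, a methylene carbon is bonded to C8 and carries the silicon atom. On both sides of both reactions, this group sits directly on C8, an atom whose bonds change.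

Both reaction energies are defined alike: the difference between the separate, relaxed molecules of the two sides, with the left-hand side subtracted; the four reaction energies are electronic energies, computed at B3LYP-D3(BJ)/def2-SVP; the same structures, those optimised in the gas phase, are used in both media; two reaction energies within 1.0 kcal/mol of each other are too close to call; otherwise the more negative one is named as the lower.

The isopropyl member has a reaction energy of -45.5 kcal/mol in the gas phase, the (trimethylsilyl)methyl member one of -44.4 kcal/mol: the isopropyl member is lower in reaction energy by 1.1 kcal/mol.

In a conductor-like polarizable continuum model of toluene the isopropyl member shows a reaction energy of -45.3 kcal/mol, the (trimethylsilyl)methyl member one of -44.1 kcal/mol, so that the isopropyl member lies 1.2 kcal/mol lower.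

The difference, the (trimethylsilyl)methyl member's reaction energy less the isopropyl member's, is itself a reaction energy: that of a formal exchange, the (trimethylsilyl)methyl member's reaction run forwards and the isopropyl member's run backwards.

The shifts from the gas phase to the conductor-like model of toluene are +0.2 kcal/mol (the isopropyl member) and +0.3 kcal/mol (the (trimethylsilyl)methyl member); the difference between the two changes by 0.1 kcal/mol, from +1.1 kcal/mol to +1.2 kcal/mol.

In this class, where 297 pairs of 203 reactions are counted, a reaction energy shifts by 0.3 kcal/mol in the median, a difference by 0.2 kcal/mol (sizes only); eight in ten differences change by 0.5 kcal/mol at most; a lower member can be named in the gas phase in 148 pairs: in the conductor-like model of toluene the same member is lower in 139, the other in none, and the call is too close in 9; that count includes this pair.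

Looking ahead to the next pair of this class, the difference in the conductor-like model of toluene can be put equal to the one in the gas phase, a rule that is off by 0.5 kcal/mol or less eight times out of ten; the lower member stays the lower in 139 of 148 pairs that can be ranked; single reaction energies are shifted more, but less than twice as much: 0.3 kcal/mol against 0.2 kcal/mol in the median; the accuracy of the continuum model is not what these counts test.

For this pair the rule is off by 0.1 kcal/mol, a miss within the 0.5 kcal/mol that covers eight pairs in ten; and the isopropyl member keeps the lower reaction energy from the gas phase to the conductor-like model of toluene.

How often such an estimate holds was counted on some computed cases of the class; for further cases it may hold less often.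

The gas-phase reaction energies are better taken from ωB97M-V/def2-TZVP, which on the same geometries gives -54.4 kcal/mol for the isopropyl member and -53.4 kcal/mol for the (trimethylsilyl)methyl member.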